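In this case the starting structures already say a good deal. The nitrone `C/[N+:5]([O-:1])=[CH:4]/c1ccccc1Cl` carries a methyl group and the oxygen O1 on N5, and its carbon end C4 bears one hydrogen and an ortho-chlorophenyl group. The alkyne `CS[C:8]#[C:7]C` has two different ends: C8 bears a methylthio group and C7 bears a methyl group. The three-atom unit O1, N5, C4 can therefore meet the triple bond in two orientations.

One orientation is drawn as `C/[N+:5]([O-:1])=[CH:4]/c1ccccc1Cl.CS[C:8]#[C:7]C>>CS[C:8]1=[C:7](C)[C@@H:4](c2ccccc2Cl)[N:5](C)[O:1]1`. Here C4-C7 forms and O1-C8 forms, which places the methylthio-bearing carbon at oxygen. The other is drawn as `C/[N+:5]([O-:1])=[CH:4]/c1ccccc1Cl.CS[C:8]#[C:7]C>>CS[C:8]1=[C:7](C)[O:1][N:5](C)[C@@H:4]1c1ccccc1Cl`. Here C4-C8 forms and O1-C7 forms, which places the methylthio-bearing carbon at carbon. On either path C4-N5 drops to a single bond and C7-C8 drops to a double bond. Both products are five-membered rings built from the same five atoms, and they differ in which alkyne carbon stands next to oxygen.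

The forecaster reasoned that the sulfur lone pair would donate into the triple bond. It reasoned that C7 would then be the nucleophilic end of the alkyne and C8 the electrophilic end. On the nitrone, C4 would act as the electrophilic end and O1 as the nucleophilic end. The forecaster argued that matching these ends would pair C4 with C7 and O1 with C8. The forecaster reasoned that a bond from C4 to C8 would put the aryl and methylthio groups on adjacent ring carbons, and that this would count against that orientation. The forecaster expected that the methylthio-bearing carbon at oxygen path would have the lower barrier, and that a gap would separate the two barriers.

What follows is electronic energy at ωB97M-V/def2-TZVP on geometries from B3LYP-D3(BJ)/def2-SVP in the gas phase, with each barrier counted from the separated molecules, wherever nothing else is named. The blind forecast that the methylthio-bearing carbon at oxygen path would have the lower barrier does not hold: the barrier in electronic energy above the separated molecules at ωB97M-V/def2-TZVP//B3LYP-D3(BJ)/def2-SVP in the gas phase on the methylthio-bearing carbon at carbon path, 12.9 kcal/mol, is lower than that on the methylthio-bearing carbon at oxygen path, 16.1 kcal/mol. On the size of the separation, the blind forecast of 2.5 kcal/mol for the gap by which the methylthio-bearing carbon at oxygen path would lie below the other, both barriers taken in electronic energy above the separated molecules at ωB97M-V/def2-TZVP//B3LYP-D3(BJ)/def2-SVP in the gas phase, came out 5.7 kcal/mol too large.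

In the calculation, the barrier in electronic energy above the separated molecules at ωB97M-V/def2-TZVP//B3LYP-D3(BJ)/def2-SVP in the gas phase of the methylthio-bearing carbon at oxygen path lies 3.2 kcal/mol above that of the methylthio-bearing carbon at carbon path. The methylthio-bearing carbon at carbon path is favoured over the methylthio-bearing carbon at oxygen path, of the paths computed.

What separates the two transition states? By bond order is meant the Wiberg bond order in the IAO basis, by charge the IAO charge, at B3LYP-D3(BJ)/def2-SVP. As for their placement along each path, the transition state is early in both paths. The two paths are about the same in the mean share of their change in bond order that the two forming bonds have made, the charge on C4 and the charge on O1, all at the transition state.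

The paths part in their synchronicity: the synchronicity at the transition state of the methylthio-bearing carbon at oxygen path, 0.89, is smaller than that at the transition state of the methylthio-bearing carbon at carbon path, 0.98. O1-C7 and C4-C8 are about equally far along at the transition state of the methylthio-bearing carbon at carbon path.

The charges on the two alkyne carbons give a second comparison. The methylthio-bearing carbon at carbon path shows -0.29 e on C8 at the transition state of the methylthio-bearing carbon at carbon path, with 0.00 e on C7. The methylthio-bearing carbon at oxygen path shows -0.18 e on C8 at the transition state of the methylthio-bearing carbon at oxygen path, with -0.09 e on C7.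

Turning to the two products, the reaction energy in electronic energy between the separate, relaxed molecules of the two sides at ωB97M-V/def2-TZVP//B3LYP-D3(BJ)/def2-SVP in the gas phase on the methylthio-bearing carbon at carbon path, -50.0 kcal/mol, is lower than that on the methylthio-bearing carbon at oxygen path, -47.8 kcal/mol. Taken at the level of the geometries, the barrier in electronic energy above the separated molecules at B3LYP-D3(BJ)/def2-SVP in the gas phase on the methylthio-bearing carbon at carbon path, 8.5 kcal/mol, is lower than that on the methylthio-bearing carbon at oxygen path, 10.7 kcal/mol.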